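Notes for later, on this one step. Start from the drawing: `C/[CH:6]=[S+:8]/[O-:5].CC(C)C(=O)[CH:2]=[CH2:4]>>CC(C)C(=O)[C@H:2]1[C@H:6](C)[S:8][O:5][CH2:4]1`.

In the first partner, C6 carries one hydrogen and a methyl group and is double-bonded to S8. S8 carries O5, with a formal plus on S8 and a formal minus on O5. In the second partner, C2 is the alkene carbon attached directly to the ketone carbonyl, and the carbonyl carbon carries an isopropyl group. C4 is the other alkene carbon, a methylene end with hydrogens alone. So the methyl group stands on C6, the ketone group on C2, and C4 has no substituent.

Now follow the atoms. C6 ends up bonded to C2, and O5 ends up bonded to C4, so two bonds form, each joining one partner to the other. C6-S8 drops to a single bond. C2-C4 drops to a single bond. S8-O5 is drawn single on both sides. Walk round the product: C2, C6, S8, O5, C4, and back to C2. That makes a five-membered ring as drawn, with sulfur and oxygen as neighbours and both formal charges gone. The ketone carbonyl and the isopropyl group come through as drawn.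

All of this belongs to the same step. At its saddle point the reacting atoms form a ring of five atoms, and the shape is exo, with the ketone carbonyl s-trans to the C2-C4 double bond. How high is that saddle point, then, and how far does its height differ from one setting to the next?

Energies are electronic, at B3LYP-D3(BJ)/def2-SVP; the barrier is counted from the complex of the two partners; each number in a solvent rests on single points at the gas-phase geometries and is set against the gas phase; 0.5 kcal/mol or less counts as about the same. For this step the calculation gives a barrier of 14.0 kcal/mol in the gas phase. In the drawn product, C2 and C6 are neighbouring stereocentres, each bearing one of the two ring substituents. For acetonitrile, the conductor-like model raises the barrier by 0.2 kcal/mol; SMD lowers it by 0.5 kcal/mol: both count as about the same as in the gas phase. For toluene, the conductor-like model raises the barrier by 0.2 kcal/mol; SMD lowers it by 0.3 kcal/mol: both count as about the same as in the gas phase. The ring of the product holds three carbons, C2, C4 and C6, plus S8 and O5. Acetonitrile and toluene leave the barrier about where the other does, 0.0 kcal/mol apart, both in the conductor-like model. By charge is meant the IAO charge. The labelled atoms are C6, S8 and O5 of the first partner and C2 and C4 of the second, where C6-C2 and O5-C4 form while C6-S8 and C2-C4 drop to single bonds. At the transition state the labelled atoms bear 0.52 e less charge, signs aside, than at the reactant end of the path. Of every 100 steps computed alike whose labelled atoms bear over 0.10 e less charge, signs aside, at the transition state, acetonitrile in the conductor-like model lowers the barrier in 31, leaves it about the same in 36 and raises it in 33: this step is one of the 36 with about the same barrier; in SMD acetonitrile leaves this step's barrier about the same. A basis as small as def2-SVP describes oxidised sulfur poorly. On the same geometries the more reliable ωB97M-V/def2-TZVP gives this step a gas-phase barrier of 21.9 kcal/mol.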